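The forecaster saw the drawn structures and the list of bonds that change, and no number of the calculation. The step is `c1cc(ccc1F)/[C:2](C)=[NH+:9]/c1nc(cs1)-c1c(cccc1F)F.C[c:6]1[cH:3]cc[nH:1]1.c1ccc(OP(=O)([O-])Oc2ccccc2)cc1>>Fc1cccc(c1-c1nc([NH:9][C@:2](C)([C@@H:3]2C=C[NH+:1]=[C:6]2C)c2ccc(cc2)F)sc1)F.P([O-])(Oc1ccccc1)(Oc1ccccc1)=O`. As drawn, the step is an addition of an indole or pyrrole to an iminium ion, with a phosphate beside both.

In the substrate, C2 bears a methyl group and a fluorophenyl ring, and it is doubly bonded to N9, which carries a formal positive charge. In the pyrrole ring, C3 is bonded to C6, which bears the methyl group, and C6 is bonded to N1. The new bond C2-C3 forms. C2-N9 drops to a single bond, C3-C6 becomes single, and C6-N1 becomes double. The formal positive charge stands on N1 in the product. The diphenyl phosphate is drawn unchanged on both sides.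

The forecaster assumed that the anion would bind both partners in a tight ion pair. That pair should be strongly stabilised, and the iminium should be less activated. The forecaster reasoned that the anion should assist the shift of charge from N9 to N1, which would lower the barrier. The forecaster expected several features to raise the barrier: a quaternary centre forming at C2, conjugation of the aryl ring with the iminium, and attack at a beta position of the pyrrole. The methyl group next to C3 should help to stabilise the developing cation at C6. The forecaster inferred one value for the barrier from these opposing effects. The forecaster reasoned that disruption of the pyrrole ring should make the transition state fairly late. It expected C2-C3 there to be clearly unformed, short of a van der Waals contact but longer than the final single bond.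

The origin of energies and geometries is OrbMol v2, a neural network potential. Throughout, gas-phase electronic energy is meant, counted from the starting minimum, if nothing else is said; in that minimum the molecules form a single complex. The step carries an 8.4 kcal/mol reaction energy between the two end minima, the products staying together as an ion pair. The calculation gives a 13.2 kcal/mol barrier. The blind forecast of 16.0 kcal/mol for the barrier proved 2.8 kcal/mol too high. The barrier is that of one initial conformer.

Attention now turns to the bonds at the saddle point. Here, the Wiberg bond orders were computed with GFN2-xTB. The optimised structure has a bond order of 0.40 for C2-C3 in the transition structure, beside a bond order of 1.26 for C2-N9. On the pyrrole side it has a bond order of 1.22 for C3-C6 and a bond order of 1.42 for C6-N1.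

Then comes the length of the new bond. The computed geometries place C2-C3 at 1.61 Å at the product end of the path, and C2-C3 at 2.04 Å in the transition structure. The guess of 2.05 Å for C2-C3 was 0.01 Å too long. The potential was built to copy ωB97M-V/def2-TZVPD. A shift fitted to DFT on steps of this kind raised the energy of the saddle point by four tenths of a kcal/mol.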